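Which bonds have to be made and broken in `C/[N+:2]([CH2-:9])=[CH:6]\[C:5](C)=O.Cl[C:1]#[CH:3]>>C[N:2]1[CH2:9][CH:3]=[C:1](Cl)[C@@H:6]1[C:5](C)=O`?

Two bonds have to be made: C6-C1 forms and C9-C3 forms. Nothing has to be broken in the drawing. The change to C1-C3 is of another kind: it is a triple bond in the partner on the left and a double bond in the molecule on the right. Likewise, N2-C6 is a double bond on the left and a single bond on the right.

Now read the two partners atom by atom. In the larger one, N2 carries a methyl group and the formal positive charge, and C9, the methylene end joined to N2, carries the formal negative charge. C6 carries one hydrogen and the carbonyl carbon C5, and C5 bears a methyl group and its oxygen. In the smaller partner, C1 carries the chlorine and C3 carries a hydrogen.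

So C6 takes the carbon with the chlorine, and C9 takes the carbon with the hydrogen. The chlorine-bearing carbon therefore ends up bonded to the carbon that holds the acetyl group, and C9 remains a methylene, now joined to N2 and C3. The molecule on the right holds a five-membered ring, and its drawing shows no formal charges.

The step drawn here, read from left to right, is a 1,3-dipolar cycloaddition of an azomethine ylide to an alkyne.

Two conventions come in here, for everything that is counted from now on. For the energies, unless something else is named, barriers are counted from the complex of the two partners and given in electronic energy, in the gas phase, at B3LYP-D3(BJ)/def2-SVP. For the bonds, bond orders are Wiberg bond orders in the IAO basis and charges are IAO charges.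

Follow two pairs of atoms along the path, C6 with C1 and C9 with C3: the point at 25% of the stretch of the path in which the bonds change has an electronic energy at B3LYP-D3(BJ)/def2-SVP in the gas phase of 6.3 kcal/mol above the complex of the two partners, with 2.57 Å for C6-C1 (bond order 0.17), 2.41 Å for C9-C3 (0.22).

Where does the transition state lie? The transition state is reached at 26% of the stretch of the path in which the bonds change.

How far have the two forming bonds come there? The two forming bonds have made 20% of their change in bond order at the transition state, on average: by that measure (under 40% early, over 60% late) it is early; where it lies on the way, in per cent of the stretch, is another measure.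

How high is the barrier? The calculation gives a barrier that comes to 6.3 kcal/mol above the complex of the two partners, in electronic energy at B3LYP-D3(BJ)/def2-SVP in the gas phase. Beside it stands a barrier that comes to 8.3 kcal/mol above the complex of the two partners, in electronic energy at ωB97M-V/def2-TZVP//B3LYP-D3(BJ)/def2-SVP in the gas phase.

For the path as a whole, along the path the bonds change in one stage.

Then look again at the pairs C6 with C1 and C9 with C3: the point at 75% of the stretch of the path in which the bonds change has an electronic energy at B3LYP-D3(BJ)/def2-SVP in the gas phase of 31.9 kcal/mol below the complex of the two partners, with 1.97 Å for C6-C1 (bond order 0.71), 1.73 Å for C9-C3 (0.88).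

At 75% of that stretch the path is not yet at its end: the energy there lies 39.4 kcal/mol above the minimum at the product end of the path.

The step as a whole has a reaction energy that comes to -71.3 kcal/mol between the minima at the two ends of the path, in electronic energy at B3LYP-D3(BJ)/def2-SVP in the gas phase.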